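`F[C:4]([CH:6]=[CH2:3])=[CH2:9].O=C1C=CC(=O)[CH:1]=[C:5]1Cl`

Let us draw the ring of atoms in which the bonds change: C1, C3, C6, C4, C9, C5, six atoms at the saddle point, and the calculation has it in the exo arrangement. The diene `F[C:4]([CH:6]=[CH2:3])=[CH2:9]` carries fluorine on C4, with C3 and C9 as its methylene ends. Its partner `O=C1C=CC(=O)[CH:1]=[C:5]1Cl` offers C1, which bears a hydrogen, and C5, which bears the chlorine. We read the changes off the drawing. C3-C1 forms and C9-C5 forms. C3-C6 drops to a single bond, C4-C9 drops to a single bond, and C1-C5 drops to a single bond. C6-C4 rises to a double bond. What we end with is `O=C1C=CC(=O)[C@@H:1]2[CH2:3][CH:6]=[C:4](F)[CH2:9][C@:5]12Cl`, in which a new carbocycle shares the C1-C5 edge with the old one.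

Now we want an energy, and we need a convention for it. For the rest of the board, what follows is electronic energy at B3LYP-D3(BJ)/def2-SVP in the gas phase wherever nothing else is named, with each barrier counted from the separated molecules. How high is the saddle point at the level where it was located? We write down a barrier in electronic energy above the separated molecules at B3LYP-D3(BJ)/def2-SVP in the gas phase that comes to 12.3 kcal/mol. And the product side? Here we have a -43.9 kcal/mol reaction energy in electronic energy between the separate, relaxed molecules of the two sides at B3LYP-D3(BJ)/def2-SVP in the gas phase.

Every other level we look at is a single point on the structures optimised at that level. How far apart are the answers for this one saddle point?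

We begin with the closest relative by name and find a barrier in electronic energy above the separated molecules at B3LYP/def2-SVP//B3LYP-D3(BJ)/def2-SVP in the gas phase that comes to 24.5 kcal/mol. As for the shift, going from B3LYP-D3(BJ)/def2-SVP to B3LYP/def2-SVP//B3LYP-D3(BJ)/def2-SVP, in electronic energy in the gas phase, raises the barrier, counted from the separated molecules, by 12.3 kcal/mol. The reaction energy beside it is a -32.9 kcal/mol reaction energy in electronic energy between the separate, relaxed molecules of the two sides at B3LYP/def2-SVP//B3LYP-D3(BJ)/def2-SVP in the gas phase.

Then we change to the other family of names and keep the basis set. That gives us a barrier in electronic energy above the separated molecules at ωB97X-D/def2-SVP//B3LYP-D3(BJ)/def2-SVP in the gas phase that comes to 16.7 kcal/mol. Against our starting number, going from B3LYP-D3(BJ)/def2-SVP to ωB97X-D/def2-SVP//B3LYP-D3(BJ)/def2-SVP, in electronic energy in the gas phase, raises the barrier, counted from the separated molecules, by 4.5 kcal/mol.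

Next in the row of basis sets we get a barrier in electronic energy above the separated molecules at ωB97X-D/6-311+G(d,p)//B3LYP-D3(BJ)/def2-SVP in the gas phase that comes to 18.1 kcal/mol. Here going from B3LYP-D3(BJ)/def2-SVP to ωB97X-D/6-311+G(d,p)//B3LYP-D3(BJ)/def2-SVP, in electronic energy in the gas phase, raises the barrier, counted from the separated molecules, by 5.8 kcal/mol.

One level remains on the board, with a barrier in electronic energy above the separated molecules at ωB97X-D/def2-TZVP//B3LYP-D3(BJ)/def2-SVP in the gas phase that comes to 20.5 kcal/mol. For this one, going from B3LYP-D3(BJ)/def2-SVP to ωB97X-D/def2-TZVP//B3LYP-D3(BJ)/def2-SVP, in electronic energy in the gas phase, raises the barrier, counted from the separated molecules, by 8.3 kcal/mol.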